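Begin with me at the reactant end of the path, with the two molecules as drawn. Here is the reaction, with the reacting atoms labelled: `CC(=O)[CH:4]=[N+:1]=[N-:2].CCS(=O)(=O)[C:5]#[N:3]>>CCS(=O)(=O)[C:5]1=[N:3][N:2]=[N:1][C@H:4]1C(C)=O`. Take the first molecule on the left. C4 carries one hydrogen and a carbonyl group with its methyl. C4 is double-bonded to N1, which bears the formal plus charge, and N1 is double-bonded in turn to N2, which bears the formal minus charge. Now the second molecule. C5 is bonded to the sulfur of an ethylsulfonyl group, and C5 is triple-bonded to N3. As drawn, from left to right, this step is a 1,3-dipolar cycloaddition of a diazo compound to a nitrile.

Compare the two sides of the arrow, and you can read off what has to change. Two bonds form: C4-C5 and N2-N3. The product holds a ring of five atoms, running C4, C5, N3, N2, N1 and back to C4. In that ring C4-N1 drops to a single bond, and C5-N3 drops to a double bond. C4 keeps its hydrogen and its carbonyl group, and C5 keeps its sulfonyl group.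

Two conventions for everything that comes: the level is B3LYP-D3(BJ)/def2-SVP in the gas phase and the energies are given in electronic energy, unless something else is named; a barrier is counted from the complex of the two partners. Also, the bond orders are of Wiberg's kind, in the IAO basis.

Now put your eye on C4-C5 and on N2-N3. At 25% of the stretch of the path in which the bonds change the electronic energy at B3LYP-D3(BJ)/def2-SVP in the gas phase is 10.1 kcal/mol above the complex of the two partners, with C4-C5 at 2.18 Å (bond order 0.24), N2-N3 at 2.54 Å (0.10).

Where does the transition state lie? The transition state comes at 39% of the stretch of the path in which the bonds change. There the reacting atoms form a ring of five atoms, and the shape is s-cis: the carbonyl group on C4 has its oxygen on the same side of its bond to C4 as the double bond C4-N1.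

How high is that saddle point? The climb comes out as a 13.1 kcal/mol barrier in electronic energy above the complex of the two partners at B3LYP-D3(BJ)/def2-SVP in the gas phase. Beside it stands a 17.2 kcal/mol barrier in electronic energy above the complex of the two partners at ωB97M-V/def2-TZVP//B3LYP-D3(BJ)/def2-SVP in the gas phase.

Which of the two new bonds has come further at the saddle point? At the transition state, N2-N3 is less advanced than C4-C5.

And do you see the two bonds change together or one after the other? Along the path C4-C5 changes before N2-N3. Along the path the bonds change in one stage.

Look again at C4-C5 and N2-N3. At 75% of the stretch of the path in which the bonds change the electronic energy at B3LYP-D3(BJ)/def2-SVP in the gas phase is 4.1 kcal/mol above the complex of the two partners, with C4-C5 at 1.55 Å (bond order 0.89), N2-N3 at 1.96 Å (0.58). At 75% of that stretch the path is not yet at its end: the energy there lies 8.4 kcal/mol above the minimum at the product end of the path. For the whole step, the calculation gives a -4.3 kcal/mol reaction energy in electronic energy between the minima at the two ends of the path at B3LYP-D3(BJ)/def2-SVP in the gas phase.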